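At the reactant end of the path, before any bond has started to change, two molecules stand unjoined. The step as drawn is `CC(=O)[C:1]#[N+:9][O-:5].C/[CH:8]=[CH:4]/CO>>CC(=O)[C:1]1=[N:9][O:5][C@H:8](C)[C@H:4]1CO`. As drawn, from left to right, this step is a 1,3-dipolar cycloaddition of a nitrile oxide to an alkene.

The nitrile oxide `CC(=O)[C:1]#[N+:9][O-:5]` holds three of the reacting atoms in a chain. C1 is triple-bonded to N9, N9 bears a formal positive charge and is singly bonded to O5, and O5 bears a formal negative charge. C1 has one further neighbour, the carbonyl carbon of an acetyl group, so a carbonyl group stands directly next to this reacting atom. The alkene `C/[CH:8]=[CH:4]/CO` supplies the other two reacting atoms, C8 and C4, joined by a double bond and drawn with the E configuration. Each of them carries one hydrogen. C8 also bears a methyl group, and C4 bears a hydroxymethyl group, whose methylene carbon lies between C4 and the hydroxyl oxygen.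

Two bonds form. C1-C4 joins the carbon end of the nitrile oxide to the alkene carbon with the hydroxymethyl group, and O5-C8 joins the oxygen end to the alkene carbon with the methyl group. In the same step C1-N9 drops to a double bond and C4-C8 drops to a single bond. N9-O5 is drawn as a single bond on both sides of the arrow. The formal charges on N9 and O5 are absent from the product, and every atom of the two molecules ends up in that one product.

The product `CC(=O)[C:1]1=[N:9][O:5][C@H:8](C)[C@H:4]1CO` is a five-membered ring running through C1, N9, O5, C8 and C4, and its one ring double bond lies between C1 and N9. C1 now has three bonded neighbours and keeps the acetyl group. O5 now has two bonded neighbours. C4 and C8 are saturated ring carbons and stereocentres, each drawn with a defined configuration and each keeping its hydrogen and its group. The acetyl and hydroxymethyl groups therefore sit on the neighbouring ring atoms C1 and C4, and the methyl group sits on C8, the ring atom bonded to O5. At the saddle point the reacting atoms C1, N9, O5, C8 and C4 form a ring of five atoms.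

A bond's progress is the share made of its change in Wiberg bond order from end to end of the path; the energies, electronic, in the gas phase, at B3LYP-D3(BJ)/def2-SVP, count from the complex of the two partners. The barrier comes to 12.1 kcal/mol, the reaction energy to -45.1 kcal/mol. The saddle point in numbers: C1-C4 2.29 Å (bond order 0.25) and O5-C8 2.51 Å (bond order 0.15). The 1,461 steps of its class, computed alike, have a median of 26% for how far the two forming bonds have come at the saddle point, and eight of ten lie between 21% and 31%; here it is 21% on the mean: this step lies at the lower edge of that span, within a point of its end. These steps split at their median reaction energy, -34.6 kcal/mol: the more downhill half has its saddle points at a median of 24%, the other half at 29%: in this class the bonds have come less far at the saddle points of the more downhill steps; this step is of the more downhill half. Three classes computed alike, in the order of their median reaction energies, each with that median and with the median of how far the bonds have come at its saddle points: this step's class, 1,461 steps: -34.6 kcal/mol, 26%; a 1,3-dipolar cycloaddition of a diazo compound to an alkene, 657 steps: -23.3 kcal/mol, 34%; a loss of carbon dioxide from a 1,3,4-oxathiazol-2-one to a nitrile sulfide, 44 steps: +8.6 kcal/mol, 62%. Within 5 points of the median of this step's class: there lie eight of ten or more of its steps, and so much a next step of the class has to allow for; less far the more downhill that next step is. At the more reliable ωB97M-V/def2-TZVP the median reaction energy for this step's class would be about -45 kcal/mol in place of -34.6 kcal/mol. At ωB97M-V/def2-TZVP the median reaction energy for the 1,3-dipolar cycloaddition of a diazo compound to an alkene would be about -31 kcal/mol in place of -23.3 kcal/mol. At ωB97M-V/def2-TZVP the median reaction energy for the loss of carbon dioxide from a 1,3,4-oxathiazol-2-one to a nitrile sulfide would be about +18 kcal/mol in place of +8.6 kcal/mol.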